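`C[C:2]1=[C:1](Br)[CH2:8]O[CH2:6]1>>C[c:2]1[c:1](Br)[cH:8]o[cH:6]1.[H][H]`

`C[C:2]1=[C:1](Oc2ccccc2)[CH2:8]O[CH2:6]1>>C[c:2]1[c:1](Oc2ccccc2)[cH:8]o[cH:6]1.[H][H]`

Each of the two reactions drawn here, read from left to right, is a loss of dihydrogen from a five-membered ring (a 1,4-elimination across the ring).

Both the bromo member and the phenoxy member are built on the same ring of five atoms: C1, C2, C6, C8 and an unlabelled ring oxygen that links C6 and C8. C1 and C2 carry the ring's double bond, C2 bears a methyl group, and C6 and C8 are methylene carbons on either side of the oxygen. In both reactions the same three bonds are drawn as changing: H8-C8 breaks, C6-H6 breaks and H8-H6 forms, so one hydrogen from each methylene carbon leaves as dihydrogen. Within the ring, C8-C1 rises to a double bond, C2-C6 rises to a double bond and C1-C2 drops to a single bond. The one group that is changed stands on C1: a bromine atom in the bromo member, and a phenoxy group, bound through its oxygen, in the phenoxy member. C1 is bonded directly to C8, the carbon that gives up H8, and to C2; it stands two bonds from C6. The ring product of each member is a furan that keeps the methyl group on C2 and the changed group on C1.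

The energies in both media rest on the geometries optimised in the gas phase; a gap is called only where it is larger than 1.0 kcal/mol; every barrier below is an electronic energy at B3LYP-D3(BJ)/def2-SVP; both members' barriers are counted from the reactant at its lowest located minimum. The bromo member comes to a barrier of 53.2 kcal/mol in the gas phase, the phenoxy member to one of 51.6 kcal/mol; the gap is 1.6 kcal/mol, and the lower barrier is the phenoxy member's. In a conductor-like polarizable continuum model of toluene, the bromo member has a barrier of 53.3 kcal/mol and the phenoxy member one of 51.7 kcal/mol; between the two lies a gap of 1.6 kcal/mol, the phenoxy member being the lower. Set against the gas phase, the conductor-like model of toluene moves the bromo member's barrier by +0.1 kcal/mol and the phenoxy member's by +0.1 kcal/mol; the gap, the phenoxy member's barrier less the bromo member's, stays at -1.6 kcal/mol: no move, to the tenth. Taking the counted pairs of the class together, 213 pairs of 178 reactions, the median size of a barrier's move is 0.4 kcal/mol, that of a gap's move 0.1 kcal/mol; 0.1 kcal/mol or less holds for eight of ten gaps; among the 60 pairs with a called gap in the gas phase the order is the same in the conductor-like model of toluene for 53, the other way round for none and too close to call for 7; this pair is one of those counted. As for a further pair of this class, take the gap in the gas phase as the estimate of the gap in the conductor-like model of toluene, usually to within 0.1 kcal/mol; a barrier by itself moves by 0.4 kcal/mol in the median, at least twice as far as a gap (0.1 kcal/mol); how true the continuum model is lies outside these numbers. This pair's own move of the gap, 0.0 kcal/mol, lies within the 0.1 kcal/mol of eight in ten; the pair's order holds: the phenoxy member has the lower barrier in the gas phase and in the conductor-like model of toluene.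

How often such an estimate holds was counted on some computed cases of the class; for further cases it may hold less often.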